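The forecaster could see the two drawn structures, the list of bonds that change, and the method that was to be applied; it could see no energy, no length and no bond order. The open reactant `C[C:5](/[N:3]=[CH:7]\N)=[C:4](C)C` is a chain of four reacting atoms, C4, C5, N3 and C7. C4 bears two methyl groups, C5 bears one methyl group, and C7 bears a hydrogen atom and an amino group. In the product `C[C:5]1=[N:3][CH:7](N)[C:4]1(C)C` the two ends of this chain are joined, so the molecule holds a ring of four atoms. As drawn, C4-C7 forms, C5-C4 drops to a single bond, C5-N3 rises to a double bond, and C7-N3 drops to a single bond.

From these structures the forecaster reasoned that the step is an electrocyclic closure of a four-electron chain, with the end groups expected to twist as the new bond takes shape. The forecaster argued that two pi bonds are exchanged for one pi bond and one sigma bond in a small ring, and that the conjugation of the open chain would be given up. It reasoned that the closure should therefore cost energy, and that the transition state should lie late, close in look to the ring. The forecaster thought that the two methyl groups on C4 would press against the amino group and the hydrogen atom on C7 during the twist, which it expected to add to the barrier. It reasoned that donation from the amino group and the nitrogen atom in the chain might give some help, but that neither would outweigh the cost of closing the ring. The forecaster judged that the barrier should equal that of closures of ordinary open dienes, which it pictured as the cost of the reverse opening plus the height of the ring above the open form. For the distance between C4 and C7 the forecaster expected the value usual for twisting closures to such rings.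

Now to the calculation. The reacting atoms form a ring of four atoms at the saddle point, which carries a single imaginary frequency of 567i cm-1, and the path runs in one stage. The optimised saddle point has C4-C7 at 2.19 Å at the transition state, against C4-C7 at 1.57 Å at the product end of the path. On this distance, the blind forecast of 2.12 Å for C4-C7 at the transition state came out 0.07 Å too short, which counts as a hit.

For the height of the saddle point a convention is needed: energies are given in electronic energy at ωB97M-V/def2-TZVP//B3LYP-D3(BJ)/def2-SVP in the gas phase, unless something else is named, and a barrier is counted from the minimum at the reactant end of the path. The closure is found to have a barrier of 54.8 kcal/mol in electronic energy above the minimum at the reactant end of the path at ωB97M-V/def2-TZVP//B3LYP-D3(BJ)/def2-SVP in the gas phase. The blind forecast of 40.0 kcal/mol for the barrier in electronic energy above the minimum at the reactant end of the path at ωB97M-V/def2-TZVP//B3LYP-D3(BJ)/def2-SVP in the gas phase came out 14.8 kcal/mol too low.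

What remains is where on the path the saddle point lies. For this, the charges are IAO charges and the bond orders are of Wiberg's kind, in the IAO basis, at B3LYP-D3(BJ)/def2-SVP. The new bond appears as C4-C7 with a bond order of 0.46 at the transition state, and C4-C7 has covered 48% of the way to its product bond order. The three bonds of the chain stand as C5-C4 with a bond order of 1.26, C5-N3 with a bond order of 1.53 and C7-N3 with a bond order of 1.27. As to the position, the blind forecast that the transition state would be late does not hold: the saddle point is central.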